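Here is the problem as it is set. Take the step `C[O:1][C:7](C)(N)[O:9][CH3:8]>>C[C:7](N)=[O:9].C[O:1][CH3:8]`, in which one molecule gives two. How high is the barrier, and how long are C8-O1, C8-O9 and O1-C7 at the transition state? The convention for the answer: energies are given in electronic energy at B3LYP-D3/TZVP in the gas phase, unless something else is named, and a barrier is counted from the reactant as the data set optimised it on its own. The saddle point and the energies, at B3LYP-D3/TZVP, come from the RGD1 data set, which assigned the saddle point to this reaction with a trained classifier and reports no path followed from it at a DFT level; ours, on the data set's geometries, are the bond orders and charges, at B3LYP-D3(BJ)/def2-SVP.

Now the solution, and you begin with the drawing. What does the reactant `C[O:1][C:7](C)(N)[O:9][CH3:8]` look like? C7 carries four groups: a methyl group, an amino group and two methoxy groups, one bound through O1 and one through O9. C8 is the methyl carbon on O9. What do the products look like? One is the amide `C[C:7](N)=[O:9]`, the other the ether `C[O:1][CH3:8]`. Set the two sides next to each other and you can read off the changes. C8-O1 forms. C8-O9 breaks. O1-C7 breaks. C7-O9 rises to a double bond. Which atoms take part? O1, C7, O9 and C8, and they form a ring of four atoms at the transition state.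

What would you expect from the structures alone? A forecaster who saw no numbers reasoned that a methyl group handed between two oxygens inside a small ring could not invert cleanly. It reasoned that the angle at the methyl carbon between the two oxygens would be forced away from linear, so the step should be expensive. The forecaster thought that the amino group would temper the cost, because positive charge building on the central carbon should be taken up by the nitrogen lone pair. The forecaster argued that the second oxygen and the extra methyl group should help as well. For the lengths, the forecaster pictured the new bond to the methyl carbon as partly made and expected the bond from the central carbon to the leaving oxygen to be clearly stretched.

How high is the climb? The calculation gives a barrier in electronic energy at B3LYP-D3/TZVP in the gas phase (above the reactant as the data set optimised it on its own) that comes to 67.7 kcal/mol. On the barrier: the blind forecast of 50.0 kcal/mol for the barrier in electronic energy at B3LYP-D3/TZVP in the gas phase (above the reactant as the data set optimised it on its own) came out 17.7 kcal/mol too low. And the balance of the two sides? The calculation gives a reaction energy in electronic energy at B3LYP-D3/TZVP in the gas phase (between the molecules of the two sides, each as the data set optimised it on its own) that comes to -8.5 kcal/mol. For the way back it gives a reverse barrier of 76.1 kcal/mol in electronic energy at B3LYP-D3/TZVP in the gas phase (above the separate products, each as the data set optimised it on its own).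

Now the geometry of the four-membered ring. The calculation gives 1.99 Å for C8-O1 and 2.09 Å for C8-O9 and 1.58 Å for O1-C7 at the transition state. On the forming bond: the forecast of 1.95 Å for C8-O1 came out 0.04 Å too short, which counts as a hit. On the bond from C7 to the leaving oxygen: the forecast of 1.85 Å for O1-C7 came out 0.27 Å too long.

How far has each bond changed at the saddle point? You need a definition here: by bond order is meant the Wiberg bond order in the IAO basis, by charge the IAO charge, at B3LYP-D3(BJ)/def2-SVP on the data set's geometries. On the methyl carbon's two contacts: C8-O1 has made 43% of its change in bond order at the transition state, and C8-O9 has made 56% of its change in bond order. On the third bond: O1-C7 has made 28% of its change in bond order. Of the two breaking bonds, at the transition state, C8-O9 is further along than O1-C7. What about the bond that becomes the carbonyl? The calculation gives a bond order of 1.21 for C7-O9 at the transition state. Where does the charge sit? The calculation gives C7 with a charge of 0.49 e and O9 with a charge of -0.58 e.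

The answer: a barrier of 67.7 kcal/mol in electronic energy at B3LYP-D3/TZVP in the gas phase (above the reactant as the data set optimised it on its own); C8-O1 at 1.99 Å and C8-O9 at 2.09 Å and O1-C7 at 1.58 Å at the transition state.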